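`c1cc(CN2CCN([CH2:2][C@@H:8]3[NH:4][CH2:5][CH2:1][CH2:7][CH2:6]3)CC2)ccn1`

Begin with the rings: a pyridine ring carries a methylene bridge on the carbon opposite its nitrogen, that bridge ends on a nitrogen of a piperazine ring, and the opposite piperazine nitrogen carries the methylene C2, which ends on C8 of a piperidine ring: `c1cc(CN2CCN([CH2:2][C@@H:8]3[NH:4][CH2:5][CH2:1][CH2:7][CH2:6]3)CC2)ccn1`. You asked what moves in this molecule, and the short answer comes first.

What happens here is a piperidine ring moving out of its chair.

The moving part is the chain C8-C6-C7-C1-C5-N4, and the bond N4-C8 completes the ring.

Energies and geometries were produced by a neural network potential named OrbMol v2.

Now read the ring atom by atom. C6, C7, C1 and C5 are plain methylene groups, each carrying only its hydrogens. N4 is bonded to C8, C5 and H4, and it bears no carbon arm. C8 is the stereocentre; it carries a hydrogen and the C2 arm, and behind that arm hang the piperazine and the pyridine as one long chain. The whole substituent sits on C8, directly beside N4 in the ring.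

The drawing leaves several things open. Which way do the C2 arm and H4 point at the start? What shape does the ring reach at the far end? Does the geometry at N4 change along the way? How deeply is the ring puckered at each point? What does the passage cost?

C2 on C8 is axial and H4 on N4 is axial in the starting chair. The path starts from this chair, which need not be the lower one. The two minima are a chair and a boat-like form. At the saddle point the angle sum at N4 comes to 331°; it is about 330° in the chair and about 330° in the boat-like form. In the chair the total pucker of the ring is 0.54 Å, at the saddle point 0.55 Å, in the boat-like form 0.73 Å.

That settles the shapes, and the energies come next.

The zero is the first minimum, in gas-phase electronic energy.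

Leaving the chair, the ring passes a saddle point 10.4 kcal/mol above the start.

The barrier comes from one starting conformer.

The end lies 5.0 kcal/mol above the start, and the boat-like form faces a return barrier of 5.4 kcal/mol.

The potential was fitted to ωB97M-V in def2-TZVPD.

All of these values belong to a single passage, from this chair to this boat-like form.

Other ways out of this chair, and the other chair, were not computed.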